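Exam question: follow the step `COC(=O)[C:2](C)=[N+:4]=[N-:7].c1coc([C:3]#[CH:9])n1>>COC(=O)[C@@:2]1(C)[N:4]=[N:7][CH:9]=[C:3]1c1ncco1` along its path from the reactant end to the product end, and state where its transition state lies and how high it stands.

Answer: two bonds have to be made, C2-C3 and N7-C9, and none has to be broken outright. C2 is the diazo carbon of `COC(=O)[C:2](C)=[N+:4]=[N-:7]`. It carries the methyl group, the ester group and N4, the central nitrogen, and N7 is the terminal nitrogen. The formal charges there are plus on N4 and minus on N7, and the product carries neither. C3 and C9 are the two carbons of the triple bond in `c1coc([C:3]#[CH:9])n1`: C3 carries the oxazole ring, and C9 is the terminal carbon with its hydrogen. C2-N4 is drawn double in the reactant and drops to a single bond in the product. C3-C9 is drawn triple in the reactant and double in the product. N4-N7 is drawn double on both sides. The product `COC(=O)[C@@:2]1(C)[N:4]=[N:7][CH:9]=[C:3]1c1ncco1` holds a new five-membered ring. Going round it, C2 is joined to N4, N4 to N7, N7 to C9, C9 to C3 and C3 to C2. The step drawn here, read from left to right, is a 1,3-dipolar cycloaddition of a diazo compound to an alkyne.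

The path itself comes next. Here the level is B3LYP-D3(BJ)/def2-SVP in the gas phase, energies are told in electronic energy and a barrier is measured from the complex of the two partners, save where something else is named. By bond order is meant the Wiberg bond order in the IAO basis. The pairs to look at are C2 with C3 and N7 with C9. In the calculation, at 1% of the stretch of the path in which the bonds change, the electronic energy at B3LYP-D3(BJ)/def2-SVP in the gas phase is 11.3 kcal/mol above the complex of the two partners, with C2-C3 at 2.67 Å (bond order 0.05), N7-C9 at 2.48 Å (0.07).

Where does the transition state lie? The transition state lies at 35% of the stretch of the path in which the bonds change. Is it early or late? Early or late is judged here by the bond orders: on average the two forming bonds have come 29% of their way at the transition state (early under 40%, late over 60%), which makes it early; the place on the way, in per cent of the stretch, is a second measure. How high does it stand? The computed climb is a barrier of 20.6 kcal/mol in electronic energy above the complex of the two partners at B3LYP-D3(BJ)/def2-SVP in the gas phase. Beside it stands a barrier of 21.8 kcal/mol in electronic energy above the complex of the two partners at ωB97M-V/def2-TZVP//B3LYP-D3(BJ)/def2-SVP in the gas phase. The path has a single stage.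

The atoms to look at are again C2, C3, N7 and C9. On the computed path, at 99% of the stretch of the path in which the bonds change, the electronic energy at B3LYP-D3(BJ)/def2-SVP in the gas phase is 28.1 kcal/mol below the complex of the two partners, with C2-C3 at 1.58 Å (bond order 0.92), N7-C9 at 1.47 Å (1.07). From the point at 99% of that stretch the energy has 14.4 kcal/mol yet to fall to the minimum at the product end of the path. For the whole step the calculation gives a reaction energy that comes to -42.5 kcal/mol in electronic energy between the minima at the two ends of the path at B3LYP-D3(BJ)/def2-SVP in the gas phase.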